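The problem as it is set: ethylene and a four-membered lactam give a six-membered lactam in one step, `[H]/N=[C:9]1\CN[C:1]1=O.[CH2:6]=[CH2:3]>>[H]/N=[C:9]1\CN[C:1](=O)[CH2:3][CH2:6]1`. How high is the barrier, and how long are C3-C1, C6-C9 and C1-C9 at the transition state? The convention for the answer: unless something else is named, an energy here is an electronic energy at B3LYP-D3/TZVP in the gas phase, and a barrier is counted from the separate reactants, each as the data set optimised it on its own. The RGD1 data set gives the energies, at B3LYP-D3/TZVP; ours, on the set's geometries, are the bond orders and charges, at B3LYP-D3(BJ)/def2-SVP; the set assigned the saddle point to this reaction with a trained classifier, and it reports no path followed from it at a DFT level.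

What has to be known before anything else is which bonds change, and the drawn structures say that much. In the reactant `[H]/N=[C:9]1\CN[C:1]1=O`, C1 bears the carbonyl oxygen and C9 bears the exocyclic imine nitrogen, and the two carbons are ring neighbours. In the product `[H]/N=[C:9]1/[CH2:6][CH2:3][C:1](=O)NC1`, the two methylene carbons of ethylene stand between them. The ring bond C1-C9 breaks. The bond C3-C1 forms at the carbonyl carbon, and the bond C6-C9 forms at the imine carbon. The double bond C3-C6 drops to a single bond. The four reacting atoms make a ring of four at the transition state.

What would a solver say about the height of the barrier from the structures alone? The forecaster reasoned that opening the small ring should drive the reaction toward the product. It thought that inserting an alkene into a single bond in one cyclic array should be electronically unfavourable and so should cost much energy. The forecaster argued that the carbonyl group on C1 and the imine group on C9 should each soften that cost a little, so that the barrier would stay below a plain bond dissociation.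

How high is it, then? The calculation gives a barrier in electronic energy at B3LYP-D3/TZVP in the gas phase (above the separate reactants, each as the data set optimised it on its own) that comes to 73.2 kcal/mol. On the barrier: the blind forecast of 49.0 kcal/mol for the barrier in electronic energy at B3LYP-D3/TZVP in the gas phase (above the separate reactants, each as the data set optimised it on its own) came out 24.2 kcal/mol too low.

What does the product side look like in energy? The calculation gives a reaction energy in electronic energy at B3LYP-D3/TZVP in the gas phase (between the molecules of the two sides, each as the data set optimised it on its own) that comes to -47.0 kcal/mol. For the way back it gives a 120.2 kcal/mol reverse barrier in electronic energy at B3LYP-D3/TZVP in the gas phase (above the product as the data set optimised it on its own).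

The next question is the geometry of the saddle point. The forecaster pictured a transition state late in bond breaking and early in bond forming. It reasoned that C1-C9 would have to be stretched a long distance before the ethylene carbons could gain any bonding, and that C6-C9 would still be long there.

The calculation places the saddle point at lengths of 1.78 Å for C3-C1 and 2.26 Å for C6-C9 and 1.85 Å for C1-C9 at the transition state. On the forming bond at the imine carbon: the forecast of 2.28 Å for C6-C9 came out 0.02 Å too long, which counts as a hit. On the breaking ring bond: the forecast of 2.12 Å for C1-C9 came out 0.27 Å too long.

Lengths alone do not say how much bonding each contact carries, and a second measure is needed. Its definition: bond orders are Wiberg bond orders in the IAO basis and charges are IAO charges, at B3LYP-D3(BJ)/def2-SVP on the data set's geometries. The calculation gives a C3-C1 bond order of 0.56 at the transition state, a C6-C9 bond order of 0.21 and a C1-C9 bond order of 0.50. The former double bond of ethylene shows a C3-C6 bond order of 1.27. On the two forming bonds: C3-C1 is further along than C6-C9 at the transition state. As shares of the whole change, C3-C1 has made 59% of its change in bond order at the transition state, and C6-C9 has made 21% of its change in bond order. For the ring bond, C1-C9 has made 45% of its change in bond order. The forecaster's guess that bond breaking would run ahead of bond forming did not hold for C3-C1, which by these shares is further along than C1-C9. Where does that put the saddle point as a whole? On average the three forming and breaking bonds stand at 42% of their change in bond order, and the saddle point is central.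

The answer: a barrier of 73.2 kcal/mol in electronic energy at B3LYP-D3/TZVP in the gas phase (above the separate reactants, each as the data set optimised it on its own); C3-C1 at 1.78 Å and C6-C9 at 2.26 Å and C1-C9 at 1.85 Å at the transition state.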